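Put yourself beside somebody who sees nothing but the two drawings, `Brc1ccc(/[CH:5]=[CH:4]\[O:7][CH2:3][CH:2]=[CH2:6])cc1` and `Brc1ccc([C@H:5]([CH2:6][CH:2]=[CH2:3])[CH:4]=[O:7])cc1`. The forecaster thought at once of a shift in which everything happens in a single ring of atoms. What do the drawings themselves tell you? O7-C3 breaks and C5-C6 forms. Meanwhile C4-O7 rises to a double bond and C5-C4 drops to a single bond. On the allyl side C3-C2 rises to a double bond and C2-C6 drops to a single bond. The reacting atoms C5, C4, O7, C3, C2 and C6 make a ring of six at the transition state, and its shape on this path is a boat. The bromophenyl group stands on C5, and the bromine sits at the other end of that benzene ring.

How did the forecaster get from there to a barrier? The forecaster reasoned that the boat would cost more than a chair. It reasoned that the aryl group on C5 would give up its conjugation with the double bond once C5 becomes tetrahedral, and that this should push the barrier up. The forecaster thought that the same aryl group would steady the character developing at C5, and that this should pay back a part of the cost. The bromine was thought to count for little at its distance. The forecaster assumed that the cis double bond would bring the aryl group close to the ring in either shape.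

And the geometry? The forecaster expected the cleavage at oxygen to run somewhat ahead of the closing of the carbon-carbon bond. The breaking bond should then be clearly stretched, and the new bond would still be long. The forecaster judged that the boat would be a slightly more open arrangement than a chair. It reasoned that the two bonds would stand about midway in their change, so that the transition state should be central.

Now you turn to the calculation, and you begin with the bond that breaks. At the start the ether link shows an O7-C3 distance of 1.43 Å at the reactant end of the path. The optimised saddle point has an O7-C3 distance of 2.11 Å at the transition state. For this length, the forecast of 1.96 Å for O7-C3 was 0.15 Å too short, which counts as a hit.

What about the new bond? The two carbon ends stand apart, with a C5-C6 distance of 2.57 Å, and the finished bond shows a C5-C6 distance of 1.56 Å at the product end of the path. The blind forecast of 2.28 Å for C5-C6 at the transition state was 0.29 Å too short.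

How far has each bond come in its bond order? A word on the definitions, which you need here: the charges are IAO charges and the bond orders are of Wiberg's kind, in the IAO basis, at B3LYP-D3(BJ)/def2-SVP. By that count O7-C3 stands at 68% of its change in bond order at the transition state, and C5-C6 stands at 25% of its change in bond order. As for the sequence, along the path C5-C6 lags behind O7-C3. The four bonds of the frame can be read at the same point: you find C4-O7 with a bond order of 1.47 at the transition state and C5-C4 with a bond order of 1.41 on the side of the oxygen. On the allyl side you find C3-C2 with a bond order of 1.44 and C2-C6 with a bond order of 1.54. Does the oxygen change its charge on the way? It carries a charge of -0.33 e on O7 at the reactant end of the path and a charge of -0.44 e on O7 at the transition state. Now average the two main bonds: the two forming and breaking bonds have made 46% of their change in bond order on average. On the place of the saddle point along the path, the blind forecast that the transition state would be central holds: the transition state is central.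

That leaves the energies, and you need the convention for them: the level is ωB97X-D/def2-SVP//B3LYP-D3(BJ)/def2-SVP in the gas phase and the energies are given in electronic energy, unless something else is named; a barrier is counted from the reactant at its lowest located minimum. Where does the reaction end? The aldehyde side comes with a -15.9 kcal/mol reaction energy in electronic energy between the separate, relaxed molecules of the two sides at ωB97X-D/def2-SVP//B3LYP-D3(BJ)/def2-SVP in the gas phase. Does a surrounding medium matter to the climb? In the polar case, going from the gas phase to the SMD (solvation model based on density) continuum model of acetonitrile at B3LYP-D3(BJ)/def2-SVP, in electronic energy, moves the barrier, counted from the reactant at its lowest located minimum, by 0.4 kcal/mol, which counts as about the same. And how high is the climb itself? With the boat as optimised, the molecule faces a barrier in electronic energy above the reactant at its lowest located minimum at ωB97X-D/def2-SVP//B3LYP-D3(BJ)/def2-SVP in the gas phase that comes to 36.3 kcal/mol. Against that number, the blind forecast of 33.0 kcal/mol for the barrier in electronic energy above the reactant at its lowest located minimum at ωB97X-D/def2-SVP//B3LYP-D3(BJ)/def2-SVP in the gas phase was 3.3 kcal/mol too low.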